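Look at what sits around the reacting atoms in `C/[N:3]=[CH:7]/[C:1](C(F)F)=[CH:2]\[O:8][SiH:6](C)C>>C[N:3](/[CH:7]=[C:1](/C(F)F)[CH:2]=[O:8])[SiH:6](C)C`. The step drawn here, read from left to right, is a 1,5-shift of a silyl group from oxygen to nitrogen. What does the silicon carry? Si6 bears one hydrogen and two methyl groups, and it is bound to O8. O8 stands on C2, a carbon with one hydrogen, and C2 is double-bonded to C1. C1 carries the difluoromethyl group and a single bond to C7, another carbon with one hydrogen. C7 is double-bonded to N3, and N3 bears a methyl group. Which bonds change? N3-Si6 forms and O8-Si6 breaks. C2-O8 rises to a double bond, C1-C2 drops to a single bond, C7-C1 rises to a double bond and N3-C7 drops to a single bond. And what is new in the product? N3 now holds Si6 beside its methyl group, and C2 with O8 is an aldehyde group on C1. On geometries from B3LYP-D3(BJ)/def2-SVP throughout: electronic energies in the gas phase, with barriers from the reactant at its lowest located minimum. 3.9 kcal/mol at B3LYP-D3(BJ)/def2-SVP, 4.7 kcal/mol at B3LYP-D3(BJ)/def2-TZVP: this step's barrier moves by +0.8 kcal/mol between the two. Computed alike, 38 steps of its class show a median move of +1.2 kcal/mol; between +0.8 kcal/mol and +2.8 kcal/mol fall eight of ten moves: this step lies at the lower edge of that span. The class moves by +1.2 kcal/mol in the median, by less than its allowance; on a single step the median may help or not; for a next step of this class computed alike, add the class's median to its barrier at B3LYP-D3(BJ)/def2-SVP and allow 1.6 kcal/mol either way for the barrier at B3LYP-D3(BJ)/def2-TZVP: in the class itself that held for eight of ten or more of the steps. With no median added, this step's two barriers, 3.9 kcal/mol and 4.7 kcal/mol, are 0.8 kcal/mol apart; the sum with the median, 5.1 kcal/mol, is 0.4 kcal/mol off, within the allowance. This step is itself among the 38 steps counted.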